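How high is the barrier to carrying one ring past the other in each of these molecules? The neural network potential OrbMol v2 provided both energies and geometries. Take the first drawing, `CCc1o[n:1][c:6](-[c:7]2[c:5]([Cl:8])ccc[c:9]2[Cl:3])[c:4]1[NH:2]C(=O)OCc1c(F)cccc1Cl`, molecule A: a benzene ring and a five-membered ring holding N1 and an oxygen atom are joined by the bond C7-C6. The second drawing, `CCC(CC)NC(=O)c1c[n:13][n:12](-[c:15]2[c:10](Cl)ccc[cH:17]2)[c:11]1[NH:14]S(=O)(=O)c1ccc(C)cc1`, molecule B, joins a benzene ring to a five-membered ring holding N12 and N13, through the bond N12-C15. Both drawings pair a six-membered ring with a five-membered ring, but the axis runs from carbon to carbon in the first and from nitrogen to carbon in the second. The step, each time, is a biaryl-type turn through the plane. An answer therefore begins with the atoms that flank each axis. Next to the axis of molecule A, C5 bears a chlorine, C9 bears a chlorine, C4 bears a nitrogen substituent and N1 is bare. Of the four atoms beside the axis of molecule B, C10 bears a chlorine, C17 bears a hydrogen, C11 bears a nitrogen substituent and N13 is bare. Set side by side, the five-membered rings offer the same kinds of neighbour, and the benzene rings part at one flank.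

Each flank must pass a neighbour on the other ring, and the drawing tells us which contacts to look for. At the saddle point C5 of molecule A faces N1 and C9 faces C4. At the saddle point the twist of one ring against the other of molecule A comes to 0°; it is about 70° at the start and about 75° at the end. The torsion C5-C7-C6-C4 of molecule A measures 180° in the transition structure. Where C5 of molecule A passes N1, the nearest approach is Cl8···N1 at 2.71 Å. At the saddle point, where C9 of molecule A meets C4, Cl3···H2 is down to 2.54 Å. The framework also gives way at the axis and at the angle beside it. C7-C6 of molecule A moves from 1.48 Å through 1.51 Å at the saddle point to 1.48 Å. The angle C9-C7-C6 of molecule A reads 125° at the transition state, against 121° at the start and 121° at the end. Numbers mean gas-phase electronic energy, counted from the starting minimum. The calculation places a saddle point 19.9 kcal/mol above the start for molecule A. Each barrier comes from one starting conformer only. The end of molecule A lies at 0.3 kcal/mol against the start, which counts as level. The potential approximates ωB97M-V with def2-TZVPD.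

The second path follows the same plan. At the saddle point C11 of molecule B faces C17 and N13 faces C10. The angle between the two ring planes of molecule B is about 60° at the start, 12° at the saddle and about 65° at the end. At the transition state, where C11 of molecule B meets C17, N14···H17 is down to 2.23 Å. The same procedure gives a barrier of 13.3 kcal/mol for molecule B. The end minus the start of molecule B comes to 0.7 kcal/mol, and the two count as level. One way over the top was located for each molecule, and others may exist. The two saddle points can now be set side by side. Molecule A has the higher barrier, 6.6 kcal/mol above that of molecule B. Away from the axis, molecule A carries an ethyl group and molecule B carries a branched alkyl amide; the nitrogen substituent beside the axis is a carbamate in molecule A and a sulfonamide with a methylbenzene ring in molecule B. The molecules differ in more than the groups next to the axis.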